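Bonds to make and break in `FC(F)(F)[N+:6](=[O:8])[O-:7].C[C:5]#[CH:9]>>C[C:5]1=[CH:9][O:8][N:6](C(F)(F)F)[O:7]1`: O8-C9 and O7-C5 are the new ones, and nothing is cut outright. Now the rest, straight off the drawing. O8-N6 drops to a single bond. C5-C9 starts as a triple bond and ends as a double bond, still linking the same two carbons. N6-O7 is drawn single on both sides, so the drawing shows no change there. Bookkeeping note for myself: one bond's worth comes out of C5-C9, one comes out of O8-N6, and O8-C9 and O7-C5 are what appear in their place.

Now the partners. `[O:8]=[N+:6]([O-:7])C(F)(F)F` is a nitro compound: N6 carries the trifluoromethyl group and both oxygens, with O8 drawn double-bonded and O7 drawn single-bonded with a formal negative charge, while N6 has the formal positive charge. `[CH:9]#[C:5]C` is propyne: C5 carries the methyl group and C9 carries the hydrogen at the end of the chain.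

Which oxygen goes to which carbon? As labelled, O8 ends up on C9, the carbon with the hydrogen, and O7 ends up on C5, the carbon with the methyl group. In `C[C:5]1=[CH:9][O:8][N:6](C(F)(F)F)[O:7]1` the two partners have become one ring of five atoms, read round as C5, C9, O8, N6, O7 and back to C5. N6 now has three single bonds, to O8, to O7 and to the carbon of the trifluoromethyl group, and both formal charges are gone. Each oxygen links N6 to a carbon, and C5-C9 is the one double bond left in the ring. The methyl group, the hydrogen and the trifluoromethyl group all stay on the atoms that carried them.

The path has one saddle point, and there the reacting atoms form a ring of five atoms: C5, C9, O8, N6 and O7. How high is that saddle point?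

Energies are electronic, at B3LYP-D3(BJ)/def2-SVP; the barrier is counted from the complex of the two partners; each number in a solvent rests on single points at the gas-phase geometries and is set against the gas phase; 0.5 kcal/mol or less counts as about the same.

The calculation finds a barrier of 24.7 kcal/mol in the gas phase for this step.

Acetonitrile raises the barrier by 0.2 kcal/mol in the conductor-like model and raises it by 0.2 kcal/mol in SMD: both count as about the same as in the gas phase.

Toluene raises the barrier by 0.1 kcal/mol in the conductor-like model and raises it by 0.4 kcal/mol in SMD: both count as about the same as in the gas phase.

Between the two solvents in the conductor-like model the barrier differs by 0.1 kcal/mol, which counts as about the same.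

Charges are IAO charges.

As drawn, the labelled atoms are C5 and C9 of the alkyne and N6, O7 and O8 of the nitro group: O8-C9 and O7-C5 form at them, O8-N6 drops to a single bond and C5-C9 drops to a double bond.

The labelled atoms bear 0.29 e less charge, whatever its sign, at the transition state than at the reactant end of the path.

Take 100 steps computed alike whose labelled atoms bear over 0.10 e less charge, signs aside, at the transition state: acetonitrile in the conductor-like model lowers the barrier in 31 of them, leaves it about the same in 35 and raises it in 34; this step is among the 35 with about the same barrier; in SMD acetonitrile leaves this step's barrier about the same.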